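`CC(C)(C)[N:9]=[N+:1]=[N-:6].C1[CH:4]=[CH:7]1>>CC(C)(C)[N:9]1[N:1]=[N:6][C@@H:7]2C[C@H:4]12`

`O=[N+]([O-])c1cccc([N:9]=[N+:1]=[N-:6])c1.C1[CH:4]=[CH:7]1>>O=[N+]([O-])c1cccc([N:9]2[N:1]=[N:6][C@H:7]3C[C@@H:4]23)c1`

The two reactions drawn here belong to one class: read from left to right, each is a 1,3-dipolar cycloaddition of an azide to an alkene.

The single change between the two structures lies on N9: the tert-butyl member carries a tert-butyl group there, and the 3-nitrophenyl member carries a 3-nitrophenyl group. The rest of the two drawings is shared. In the tert-butyl member, N9 is bonded to a quaternary carbon bearing three methyl groups. In the 3-nitrophenyl member, N9 is bonded directly to a carbon of a benzene ring, and the nitro group stands at the meta position, two ring bonds away from that carbon. N9 is itself a reacting atom, so the varied group sits on an atom that gains a bond. In both azides, N9 is drawn double-bonded to N1, which bears a positive charge, and N1 double-bonded to N6, which bears a negative charge. The partner in both reactions is cyclopropene, a three-membered carbon ring with a double bond between C4 and C7 and a methylene carbon as its third atom. Two bonds form in each reaction, N9-C4 and N6-C7, joining the end nitrogens of the azide to the two alkene carbons. C4-C7 drops to a single bond, and so does N9-N1. Each product holds a new five-membered ring of N9, N1, N6, C7 and C4, with a double bond between N1 and N6 and no formal charges. This ring shares C4-C7 with the three-membered ring, which stays closed, and the varied group remains on N9.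

All barriers here are electronic energies in the gas phase; which barrier is the lower is said only for gaps over 1.0 kcal/mol; the geometries come from B3LYP-D3(BJ)/def2-SVP for both levels; for either member a barrier is the height above the separated molecules.

At B3LYP-D3(BJ)/def2-SVP one finds a barrier of 9.4 kcal/mol for the tert-butyl member and of 8.7 kcal/mol for the 3-nitrophenyl member: the two lie 0.7 kcal/mol apart, too close to call.

The barriers at B3LYP-D3(BJ)/def2-TZVP are 12.7 kcal/mol for the tert-butyl member and 11.5 kcal/mol for the 3-nitrophenyl member: the two lie 1.2 kcal/mol apart, and the 3-nitrophenyl member has the lower barrier.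

From B3LYP-D3(BJ)/def2-SVP to B3LYP-D3(BJ)/def2-TZVP the tert-butyl member's barrier moves by +3.3 kcal/mol and the 3-nitrophenyl member's by +2.8 kcal/mol; the 3-nitrophenyl member's barrier less the tert-butyl member's makes a gap of -0.7 kcal/mol before the change and of -1.2 kcal/mol after, a move of 0.5 kcal/mol.

With 490 pairs of 505 reactions of this class counted, a barrier's move has a median size of 4.1 kcal/mol, a gap's move one of 0.5 kcal/mol, and eight of ten gaps move by no more than 1.0 kcal/mol; 278 of the pairs have a gap that is called at B3LYP-D3(BJ)/def2-SVP: at B3LYP-D3(BJ)/def2-TZVP the order is kept in 234 of these, turned round in none and too close to call in 44; this pair is among those counted.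

For a further pair of this class, the estimate of the gap at B3LYP-D3(BJ)/def2-TZVP is the gap at B3LYP-D3(BJ)/def2-SVP, to within 1.0 kcal/mol in eight cases of ten; a barrier by itself moves by 4.1 kcal/mol in the median, at least twice as far as a gap (0.5 kcal/mol); how true either level is lies outside these numbers.

The gap of this pair moves by 0.5 kcal/mol, which lies within the 1.0 kcal/mol that covers eight cases of ten; and an order that cannot be called at B3LYP-D3(BJ)/def2-SVP is called at B3LYP-D3(BJ)/def2-TZVP: the lower barrier is the 3-nitrophenyl member's.

How often such an estimate holds was counted on some computed cases of the class; for further cases it may hold less often.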